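`C[Si](C)(C)C[C:2](=O)[O:3]/[CH:4]=[CH:1]\[CH:6]=[N:7]\C>>C[Si](C)(C)C[C:2](=O)[N:7](C)/[CH:6]=[CH:1]\[CH:4]=[O:3]`

`C/[N:7]=[CH:6]/[CH:1]=[CH:4]\[O:3][C:2](=O)C1CCC1>>C[N:7](/[CH:6]=[CH:1]\[CH:4]=[O:3])[C:2](=O)C1CCC1`

Each of the two reactions drawn here, read from left to right, is a 1,5-shift of an acyl group from oxygen to nitrogen.

What stays the same in both reactions is the chain. O3 sits on the alkene carbon C4, C4 is double-bonded to C1, C1 is joined to C6, and C6 is double-bonded to N7, which carries a methyl group. O3 is also bonded to the acyl carbon C2, which keeps its own carbonyl oxygen from start to finish. Each starting molecule is therefore an enol ester with an imine at the other end of the chain.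

In the (trimethylsilyl)methyl member and the cyclobutyl member alike, N7-C2 forms and O3-C2 breaks. C6-C1 rises to a double bond and C4-O3 rises to a double bond, while N7-C6 drops to a single bond and C1-C4 drops to a single bond.

The one group that changes stands directly on C2, a reacting atom in both of those drawn bond changes. In the (trimethylsilyl)methyl member, C2 carries a methylene carbon, and that carbon carries a silicon atom with three methyl groups. In the cyclobutyl member, C2 carries a carbon of a ring. That ring has four carbons.

Each product is an amide whose nitrogen N7 bears the methyl group, the acyl group and C6, and its chain ends in an aldehyde at C4, with O3 as the aldehyde oxygen.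

The zero of both barriers is the reactant at its lowest located minimum; a gap is called only where it is larger than 1.0 kcal/mol; all barriers here are electronic energies in the gas phase; the geometries come from B3LYP-D3(BJ)/def2-SVP for both levels.

The (trimethylsilyl)methyl member comes to a barrier of 13.7 kcal/mol at B3LYP-D3(BJ)/def2-SVP, the cyclobutyl member to one of 11.3 kcal/mol; the cyclobutyl member's is the lower by 2.4 kcal/mol.

At ωB97M-V/def2-TZVP the calculation gives 16.7 kcal/mol for the (trimethylsilyl)methyl member and 13.9 kcal/mol for the cyclobutyl member, a gap of 2.8 kcal/mol with the cyclobutyl member as the lower.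

Going from B3LYP-D3(BJ)/def2-SVP to ωB97M-V/def2-TZVP, the barrier of the (trimethylsilyl)methyl member moves by +3.0 kcal/mol, that of the cyclobutyl member by +2.6 kcal/mol; with its sign, as the cyclobutyl member's barrier less the (trimethylsilyl)methyl member's, the gap reads -2.4 kcal/mol and then -2.8 kcal/mol: a move of 0.4 kcal/mol.

Among 171 counted pairs that 150 reactions of the class form, a single barrier moves by a median of 2.8 kcal/mol, the gap of a pair by a median of 0.5 kcal/mol, signs left aside; eight of ten gaps stay within 1.2 kcal/mol; among the 104 pairs with a called gap at B3LYP-D3(BJ)/def2-SVP the order is the same at ωB97M-V/def2-TZVP for 94, the other way round for none and too close to call for 10; this pair is one of those counted.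

With a further pair of the class in view, the gap at ωB97M-V/def2-TZVP is estimated as the gap at B3LYP-D3(BJ)/def2-SVP, plus or minus 1.2 kcal/mol in eight cases of ten; against a gap's 0.5 kcal/mol, a barrier's own median move is 2.8 kcal/mol: twice as much or more; these numbers are on the change of level alone, not on how true either level is.

For this pair the gap's move is 0.4 kcal/mol: within the 1.2 kcal/mol that covers eight cases of ten; and the order stands: the lower barrier is the cyclobutyl member's at B3LYP-D3(BJ)/def2-SVP and at ωB97M-V/def2-TZVP.

How often such an estimate holds was counted on some computed cases of the class; for further cases it may hold less often.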